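Notes to self on this cycloaddition, structures before anything else. The first partner is `COC(=O)[N-:8][N+:1](C)=[CH2:9]`. Its reacting ends are C9 and N8, with N1 between them. C9 is a methylene end, drawn with a double bond to N1. N1 carries the formal positive charge and a methyl group. N8 carries the formal negative charge and is attached to the carbonyl carbon of a methyl carbamate group. The second partner is the alkyne `COC[C:2]#[C:5]C`. Here C2 bears a methoxymethyl group and C5 bears a plain methyl group, and the two are joined by the triple bond.

The product is `COC[C:2]1=[C:5](C)[N:8](C(=O)OC)[N:1](C)[CH2:9]1`, a five-membered ring made of two nitrogens and three carbons. Reading the labels across the arrow gives the bookkeeping. C9-C2 forms. N8-C5 forms. C9-N1 drops to a single bond, and the formal charges on the two nitrogens are gone in the product. The alkyne bond of the second partner is drawn as a double bond inside the ring. The methoxymethyl group ends up on the ring carbon next to the methylene, the methyl group on the ring carbon next to the carbamate nitrogen.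

Questions to carry along the path. Does the path have any stop between the partners and the ring? Where in the stretch of bond changes does the transition state lie? How long are the two new bonds there, and how high is the energy? What do the two new bonds look like at the product end?

Conventions, so that I do not mix things up later: energies are given in electronic energy at B3LYP-D3(BJ)/def2-SVP in the gas phase, unless something else is named, and a barrier is counted from the complex of the two partners. Also, the charges are IAO charges and the bond orders are of Wiberg's kind, in the IAO basis.

On the question of a stop on the way, the path runs in one stage. As for the place of the saddle point, the transition state comes at 33% of the stretch of the path in which the bonds change, and judged by how far the bond changes have come, the transition state is early.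

At that point the things to look at are the two gaps between the partners, from the methylene carbon to the alkyne carbon with the methoxymethyl group, and from the carbamate nitrogen to the alkyne carbon with the methyl group. 33% into the stretch of the path in which the bonds change, the electronic energy at B3LYP-D3(BJ)/def2-SVP in the gas phase stands at 11.1 kcal/mol above the complex of the two partners; C9-C2 is 2.18 Å long (bond order 0.32), N8-C5 is 2.38 Å long (0.22).

The calculation gives this path an 11.1 kcal/mol barrier in electronic energy above the complex of the two partners at B3LYP-D3(BJ)/def2-SVP in the gas phase. Beside it I note a 14.5 kcal/mol barrier in electronic energy above the complex of the two partners at ωB97M-V/def2-TZVP//B3LYP-D3(BJ)/def2-SVP in the gas phase.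

For each new bond I also note where its change reaches the midpoint. In the calculation C9-C2 is half changed at 43% of the stretch of the path in which the bonds change, while N8-C5 is half changed at 62% of that stretch.

Next, the far end of the stretch, where the ring is closed and the same two distances and the energy are worth writing down again. 100% into the stretch of the path in which the bonds change, the electronic energy at B3LYP-D3(BJ)/def2-SVP in the gas phase stands at 38.2 kcal/mol below the complex of the two partners; C9-C2 is 1.52 Å long (bond order 0.98), N8-C5 is 1.54 Å long (0.97).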